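Start with what sits on the reacting atoms. In the ylide `C/[N+:1]([CH2-:9])=[CH:2]\C#N` the nitrogen N1 carries a methyl group and stands between two carbon ends: C2, which bears a cyano group, and C9, a bare methylene end with the formal negative charge. In the alkene `CO/[CH:5]=[CH:7]/C` C5 bears a methoxy group and C7 a methyl group. The bonds C2-C7 and C9-C5 form, so a five-membered ring closes, and the product is `CO[C@H]1CN(C)[C@H](C#N)[C@@H]1C`. The transition state has the endo shape. Endo and exo go by the alkene's methyl group here, and not by its ether group.

The forecaster reasoned that the cyano group makes C2 the electron-seeking end of the ylide, which is probably mistaken, since that group stabilises negative charge on C2 and should leave C9 as the electron-seeking end. It reasoned that the methoxy group pushes electron density toward C7 and, from its premise about C2, that the polarity would be matched and should keep the barrier low. The forecaster thought that the alkene is only weakly activated, and that the cyano group costs the ylide some of its own reactivity. A near-barrierless addition was therefore not expected. For the reaction energy the forecaster argued that two new carbon-carbon single bonds replace the alkene pi bond and the ylide pi system, which should release a lot of energy. It reasoned that the cyano stabilisation of the ylide and the lost conjugation of the alkene with its oxygen would trim that release.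

A word on conventions before any energy: unless something else is named, an energy here is an electronic energy at ωB97M-V/def2-TZVP on geometries from B3LYP-D3(BJ)/def2-SVP in the gas phase, and a barrier is counted from the separated molecules. For the climb to the saddle point the calculation finds a 6.6 kcal/mol barrier in electronic energy above the separated molecules at ωB97M-V/def2-TZVP//B3LYP-D3(BJ)/def2-SVP in the gas phase. On that height, the blind forecast of 12.0 kcal/mol for the barrier in electronic energy above the separated molecules at ωB97M-V/def2-TZVP//B3LYP-D3(BJ)/def2-SVP in the gas phase came out 5.4 kcal/mol too high. The ring closure comes with a reaction energy of -62.6 kcal/mol in electronic energy between the separate, relaxed molecules of the two sides at ωB97M-V/def2-TZVP//B3LYP-D3(BJ)/def2-SVP in the gas phase. The blind forecast of -46.0 kcal/mol for the reaction energy in electronic energy between the separate, relaxed molecules of the two sides at ωB97M-V/def2-TZVP//B3LYP-D3(BJ)/def2-SVP in the gas phase came out 16.6 kcal/mol too high.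

The same saddle point can be quoted in other kinds of energy. With the vibrations at rest included, it shows a 7.7 kcal/mol barrier in electronic energy with zero-point energy above the separated molecules at ωB97M-V/def2-TZVP//B3LYP-D3(BJ)/def2-SVP in the gas phase. The enthalpy of activation is the heat content of the transition state minus that of the starting materials, thermal motion included. Here it amounts to a 7.2 kcal/mol barrier in enthalpy above the separated molecules at ωB97M-V/def2-TZVP//B3LYP-D3(BJ)/def2-SVP in the gas phase. The next kind gives a 20.4 kcal/mol barrier in free energy (harmonic, 1 atm) above the separated molecules at ωB97M-V/def2-TZVP//B3LYP-D3(BJ)/def2-SVP in the gas phase. Treating the soft vibrations differently yields a 20.9 kcal/mol barrier in free energy (low modes after Grimme, 1 atm) above the separated molecules at ωB97M-V/def2-TZVP//B3LYP-D3(BJ)/def2-SVP in the gas phase. Changing the standard state as well leaves a 19.1 kcal/mol barrier in free energy (low modes after Grimme, 1 M) above the separated molecules at ωB97M-V/def2-TZVP//B3LYP-D3(BJ)/def2-SVP in the gas phase.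

Then there is the question of where the count starts. The two partners form a complex on the way in, and from there the step has a 10.3 kcal/mol barrier in electronic energy above the complex of the two partners at ωB97M-V/def2-TZVP//B3LYP-D3(BJ)/def2-SVP in the gas phase. The free-energy counterpart is a 13.8 kcal/mol barrier in free energy (harmonic, 1 atm) above the complex of the two partners at ωB97M-V/def2-TZVP//B3LYP-D3(BJ)/def2-SVP in the gas phase.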